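What can be read off the drawing before any number is asked for? The reactant `C[NH:1][C:6](=O)[C:9]#[C:8]N` has a methylamino nitrogen, N1, bonded to the carbonyl carbon C6. C6 carries its oxygen and is bonded to C9, and C9 is joined by a triple bond to C8, which bears a free amino group. In the product `C[NH:1][C:8](N)=[C:9]=[C:6]=O` the same nitrogen sits on C8, beside that amino group. N1-C8 forms and N1-C6 breaks. The atoms N1, C6, C9 and C8 are the ones involved, and at the transition state the reacting atoms form a ring of four.

What would one expect from these structures alone? A forecaster reasoned that the amino group would push electron density toward C9 and that C8 would then be open to attack by a nucleophile. The forecaster thought the lone pair on N1 was partly engaged with the carbonyl group, and it reasoned that N1 should therefore be a reluctant donor and that its link to the carbonyl carbon should be costly to part. It expected N1 to swing over and bond to the alkyne carbon while the carbonyl carbon still kept its grip, with release expected only afterwards, so that the path would run in two stages. The forecaster judged that the product should lie about level with the reactant or above it, and it concluded that the transition state would be late. A cramped ring of reacting atoms, a strong bond to part and a weak nucleophile should, the forecaster argued, put the barrier well up the scale.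

None of this can be tested until the terms are fixed. On the bookkeeping of bonds, by bond order is meant the Wiberg bond order in the IAO basis, by charge the IAO charge. On the energies, what follows is electronic energy at B3LYP-D3(BJ)/def2-SVP in the gas phase wherever nothing else is named, with each barrier counted from the minimum at the reactant end of the path.

Where do the atoms stand at a point near the reactant end, and what has been paid there? 25% into the stretch of the path in which the bonds change, the electronic energy at B3LYP-D3(BJ)/def2-SVP in the gas phase stands at 36.9 kcal/mol above the minimum at the reactant end of the path; N1-C8 is 2.50 Å long (bond order 0.03), N1-C6 is 1.46 Å long (0.98).

The next thing to know is the height of the top. The path passes over a 58.2 kcal/mol barrier in electronic energy above the minimum at the reactant end of the path at B3LYP-D3(BJ)/def2-SVP in the gas phase. A second level on the same geometry gives a 55.7 kcal/mol barrier in electronic energy above the minimum at the reactant end of the path at ωB97M-V/def2-TZVP//B3LYP-D3(BJ)/def2-SVP in the gas phase. Set against that height, the blind forecast of 42.0 kcal/mol for the barrier in electronic energy above the minimum at the reactant end of the path at B3LYP-D3(BJ)/def2-SVP in the gas phase was 16.2 kcal/mol too low.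

And where along the path does that top lie? In the calculation, the transition state comes at 53% of the stretch of the path in which the bonds change. The blind forecast that the transition state would be late does not hold: judged by how far the bond changes have come, the transition state is early.

How do the two bonds to N1 compare in their timing? N1-C8 is half changed at 57% of the stretch of the path in which the bonds change, and N1-C6 is half changed at 64% of that stretch. Now the sequence: the blind forecast that N1-C8 would change before N1-C6 along the path has the numbers leaning for it: they put N1-C8 ahead, though not by enough on every measure for a firm call.

Does the path pause anywhere between its ends? As to its shape, the forecast that the path would run in two stages does not hold: the path has a single stage.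

What remains to be looked at is the product end, where N1 and its two carbon partners are to be inspected once more. 100% into the stretch of the path in which the bonds change, the electronic energy at B3LYP-D3(BJ)/def2-SVP in the gas phase stands at 13.2 kcal/mol above the minimum at the reactant end of the path; N1-C8 is 1.41 Å long (bond order 1.08), N1-C6 is 2.46 Å long (0.02).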